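Question: follow the step `C[S:2]Cc1ccc(C#N)cc1.C[C:6](=[O:7])[O:9][OH:5]>>C[S@:2](Cc1ccc(C#N)cc1)=[O:5].C[C:6]([OH:7])=[O:9]` along its path, and say where the transition state lies and how the bonds change relative to each other.

S2 of the sulfide carries a methyl group and a methylene group, and that methylene group leads to a benzene ring with a cyano group in the para position. The peracid is a chain of atoms: C6 bears a methyl group and a doubly bonded O7 and is singly bonded to O9, O9 is bonded to O5, and O5 carries H5. S2 and O5 stand in different molecules on the left of the drawing and in one molecule on the right. On the right, S2 keeps its methyl and methylene groups and carries O5, while C6 keeps its methyl group and bears O9 and O7, with the former H5 now on O7. Reading the two sides, S2-O5 forms and H5-O7 forms, while O5-H5 breaks and O5-O9 breaks. As drawn, C6-O7 drops to a single bond and O9-C6 rises to a double bond.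

The step drawn here, read from left to right, is an oxidation of a sulfide or thiophene at sulfur by a peracid. The barrier is computed for the neutral sulfide and the neutral peracid in the gas phase, so it gives no rate, and this step alone does not show how a sulfide compares with its sulfoxide.

The level is B3LYP-D3(BJ)/def2-SVP in the gas phase, the energies are given in electronic energy and a barrier is counted from the complex of the two partners, unless something else is named. By bond order is meant the Wiberg bond order in the IAO basis.

The structures leave the course of these changes open. Where does the transition state lie? The transition state comes at 39% of the stretch of the path in which the bonds change. How far have the forming and breaking bonds come there? Early or late is judged here by the bond orders: on average the four forming and breaking bonds have come 27% of their way at the transition state (early under 40%, late over 60%), which makes it early; the place on the way, in per cent of the stretch, is a second measure.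

The atoms to look at in that structure are S2, O5, O9 and H5. The point at 39% of the stretch of the path in which the bonds change has an electronic energy at B3LYP-D3(BJ)/def2-SVP in the gas phase of 14.6 kcal/mol above the complex of the two partners, with 2.14 Å for S2-O5 (bond order 0.45), 1.67 Å for H5-O7 (0.14), 1.00 Å for O5-H5 (0.73), 1.84 Å for O5-O9 (0.50). This climb comes out as a barrier of 14.6 kcal/mol at B3LYP-D3(BJ)/def2-SVP in the gas phase, in electronic energy, above the complex of the two partners. Beside it stands a barrier of 23.3 kcal/mol at ωB97M-V/def2-TZVP//B3LYP-D3(BJ)/def2-SVP in the gas phase, in electronic energy, above the complex of the two partners.

Which of S2-O5 and H5-O7 has come further at the transition state? At the transition state, S2-O5 is further along than H5-O7. And which of O5-O9 and O5-H5? O5-O9 is further along than O5-H5 at the transition state.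

Do the bonds change together or one after the other? Along the path O5-H5 lags behind S2-O5, and along the path H5-O7 lags behind O5-O9. What of the two bonds to H5? Along the path H5-O7 and O5-H5 change together. The path runs in one stage.

Then look at H5, between O5 and O7, and at S2-O5. The point at 76% of the stretch of the path in which the bonds change has an electronic energy at B3LYP-D3(BJ)/def2-SVP in the gas phase of 5.6 kcal/mol above the complex of the two partners, with 1.77 Å for S2-O5 (bond order 0.86), 1.54 Å for H5-O7 (0.24), 1.08 Å for O5-H5 (0.61), 2.18 Å for O5-O9 (0.13). The point at 76% of that stretch is not the path's end: its energy stands 48.9 kcal/mol above the minimum at the product end of the path. The step has a reaction energy of -43.3 kcal/mol at B3LYP-D3(BJ)/def2-SVP in the gas phase, in electronic energy, between the minima at the two ends of the path. The def2-SVP basis is too small for the bonds of oxidised sulfur. On the same geometries the more reliable ωB97M-V/def2-TZVP gives this step a reaction energy of -52.0 kcal/mol.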